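`[N-:5]=[N+:1]=[O:9].CC(C)(C)O[CH:6]=[C:3](C)C>>CC(C)(C)O[C@@H:6]1[O:9][N:1]=[N:5][C:3]1(C)C`

`[N-:5]=[N+:1]=[O:9].COC(OC)[CH:6]=[C:3](C)C>>COC(OC)[C@H:6]1[O:9][N:1]=[N:5][C:3]1(C)C`

Each of the two reactions drawn here, read from left to right, is a 1,3-dipolar cycloaddition of nitrous oxide to an alkene.

Same in both: nitrous oxide is the three-atom partner, an open chain of N5, N1 and O9, drawn with the formal positive charge on the middle atom N1 and the formal negative charge on the end atom N5. The alkene core is shared too: a carbon-carbon double bond between C6 and C3, with two methyl groups on C3 and one hydrogen on C6. Two bonds form, O9-C6 and N5-C3. No bond breaks as drawn: O9-N1 drops to a single bond, and C6-C3 drops to a single bond.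

The one thing changed is the group on C6, and C6 is an atom where a new bond forms, so the group sits directly on a reacting atom. In the tert-butoxy member, C6 is bonded to an oxygen that carries a tert-butyl group. In the dimethoxymethyl member, C6 is bonded to a carbon that carries two methoxy groups and one hydrogen. Each product is a five-membered ring of C6, O9, N1, N5 and C3, with a double bond between the two nitrogens and the changed group still on C6, now a stereocentre as drawn.

Which barrier is the lower is said only for gaps over 1.0 kcal/mol; each structure is optimised at B3LYP-D3(BJ)/def2-SVP, and the harmonic frequencies are computed on it at the same level; both members' barriers are counted from the separated molecules; the level and the medium stay the same throughout: B3LYP-D3(BJ)/def2-SVP, in the gas phase; a zero-point-corrected energy holds the electronic energy and the zero-point energy of the harmonic vibrations.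

The tert-butoxy member's barrier stands at 19.5 kcal/mol and the dimethoxymethyl member's at 23.2 kcal/mol in electronic energy: the tert-butoxy member has the lower one, by 3.7 kcal/mol.

In the zero-point-corrected energy, the tert-butoxy member has a barrier of 20.6 kcal/mol and the dimethoxymethyl member one of 24.2 kcal/mol; the gap is 3.6 kcal/mol, and the lower barrier is the tert-butoxy member's.

From electronic energy to the zero-point-corrected energy the tert-butoxy member's barrier moves by +1.1 kcal/mol and the dimethoxymethyl member's by +1.0 kcal/mol; with its sign, as the dimethoxymethyl member's barrier less the tert-butoxy member's, the gap reads +3.7 kcal/mol and then +3.6 kcal/mol: a move of 0.1 kcal/mol.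

Among 107 counted pairs that 124 reactions of the class form, the median size of a barrier's move is 1.0 kcal/mol, that of a gap's move 0.1 kcal/mol; 0.2 kcal/mol or less holds for eight of ten gaps; 56 of the pairs have a gap that is called in electronic energy: in the zero-point-corrected energy the order is kept in 54 of these, turned round in none and too close to call in 2; the count holds this pair too.

Should a further pair of this class come up, the estimate of the gap in the zero-point-corrected energy is the gap in electronic energy, to within 0.2 kcal/mol in eight cases of ten; against a gap's 0.1 kcal/mol, a barrier's own median move is 1.0 kcal/mol: twice as much or more; the 0.2 kcal/mol comes from the spread of the gaps' moves and holds nothing of the error of the harmonic treatment.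

For this pair the gap's move is 0.1 kcal/mol: within the 0.2 kcal/mol of eight in ten; the pair's order holds: the tert-butoxy member has the lower barrier in electronic energy and in the zero-point-corrected energy.

How often such an estimate holds was counted on some computed cases of the class; for further cases it may hold less often.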